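What does the step `C[CH:8]=[N+:9]=[N-:2].CC(=O)C1=CC(=O)[CH:5]=[CH:6]C1=O>>CC(=O)C1=CC(=O)[C@@H:5]2[N:2]=[N:9][C@@H:8](C)[C@@H:6]2C1=O` do to its bonds, and how high is its barrier?

Two bonds have to be made, C8-C6 and N2-C5, and none has to be broken outright. C8-N9 drops to a single bond, and C6-C5 drops to a single bond. N9-N2 is drawn as a double bond on both sides of the arrow.

The left partner is diazoethane. C8 carries a methyl group and one hydrogen and is joined to N9, N9 is joined to the terminal N2, and the drawing puts a formal plus charge on N9 and a formal minus charge on N2. The right partner is a six-membered ring with two ring carbonyl groups and an acetyl group on a ring carbon. It has two carbon-carbon double bonds. C6-C5 is one of them, and each of its two carbons carries one hydrogen and is joined to a ring carbonyl carbon. The carbonyl carbon on C6 is joined to the ring carbon that bears the acetyl group, and the carbonyl carbon on C5 is joined to a ring carbon with a hydrogen. The other double bond stays as drawn in the product, as do the acetyl group and both ring carbonyl groups.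

The new bonds link the two ends of the chain C8, N9, N2 to the two ends of C6-C5: C8 goes to C6, and N2 goes to C5. At the transition state the reacting atoms C8, N9, N2, C5 and C6 form a ring of five atoms. In the product the chain is closed through C5 and C6, so a second ring stands fused to the six-membered ring at C6-C5. The formal charges on N9 and N2 are gone there. C5, C6 and C8 each have four neighbours, one of them a hydrogen, and each is drawn as a stereocentre.

How high is the barrier of this step?

Energies are electronic, at B3LYP-D3(BJ)/def2-SVP; the barrier is counted from the complex of the two partners; each number in a solvent rests on single points at the gas-phase geometries and is set against the gas phase; 0.5 kcal/mol or less counts as about the same. For this cycloaddition the calculation finds a barrier of 12.8 kcal/mol in the gas phase. In acetonitrile the conductor-like model lowers the barrier by 2.6 kcal/mol and SMD lowers it by 2.5 kcal/mol. In toluene the conductor-like model lowers the barrier by 1.3 kcal/mol and SMD lowers it by 1.0 kcal/mol. Of the two solvents in the conductor-like model, acetonitrile gives the lower barrier, by 1.3 kcal/mol. The charges are IAO charges. The labelled atoms are, as drawn, C8, N9 and N2 of the diazo chain and C5 and C6 of the six-membered ring, and at them C8-C6 and N2-C5 form and C8-N9 and C6-C5 drop to single bonds. At the transition state the labelled atoms bear 0.18 e less charge, signs aside, than at the reactant end of the path. In every 100 steps computed alike whose labelled atoms bear over 0.10 e less charge, signs aside, at the transition state, acetonitrile in the conductor-like model lowers the barrier in 31, raises it in 33 and leaves it about the same in 36: this step belongs to the 31 with the lower barrier; in SMD acetonitrile lowers this step's barrier.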